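`O=C(C(F)(F)F)[C@H:1]1[CH:8]=[CH:10][CH2:7][CH:9]=[CH:6]1`

A trifluoroacetyl group, a carbonyl carbon carrying a trifluoromethyl group, sits beside H1 on the ring carbon C1 in the reaction as drawn: `O=C(C(F)(F)F)[C@H:1]1[CH:8]=[CH:10][CH2:7][CH:9]=[CH:6]1>>O=C(C(F)(F)F)[c:1]1[cH:8][cH:10][cH:7][cH:9][cH:6]1.[H][H]`. As drawn, from left to right, this step is a loss of dihydrogen from a cyclohexa-1,4-diene to an arene.

What surrounds the reacting atoms? C1 holds H1, the carbonyl carbon and its ring neighbours C8 and C6. C7 is a methylene carbon with H7 as one of its two hydrogens, and its ring neighbours are C10 and C9. In the six-membered ring, C8 and C10 stand between C1 and C7 on one path, C6 and C9 on the other.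

What is each molecule? The left side holds one molecule, the ketone with this ring. The right side holds two: a benzene ring carrying the trifluoroacetyl group at C1, and dihydrogen.

Which bonds are new and which are gone? H1-H7 forms, and it is the bond of dihydrogen. H1-C1 breaks, and C7-H7 breaks. C1-C8, C1-C6, C10-C7 and C7-C9, drawn single in the reactant, gain double-bond character. C8-C10 and C9-C6, drawn double in the reactant, become bonds of the arene ring. C1 ends as a ring carbon with no hydrogen, C7 as one with a single hydrogen.

A reaction energy is the difference between the separate, relaxed molecules of the two sides; only the level of the energy changes: the geometries are those of B3LYP-D3(BJ)/def2-SVP; the comparison is of electronic energies in the gas phase.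

For this step the calculation gives a reaction energy of -9.2 kcal/mol at B3LYP/def2-SVP and of -6.9 kcal/mol at B3LYP-D3(BJ)/def2-SVP: the reaction energy shifts by +2.3 kcal/mol.

Among the 117 steps counted for this class, the median shift is +1.3 kcal/mol and eight of ten fall between +1.2 kcal/mol and +1.9 kcal/mol; among those counted, this step lies over that span.

As to a further step of the class, its reaction energy at B3LYP/def2-SVP plus 1.3 kcal/mol stands for the one at B3LYP-D3(BJ)/def2-SVP, allowing 0.6 kcal/mol (how far the span above reaches from its median); the margin is on the shift between the two levels alone, not on how accurate either level is.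

This step by the rule: -9.2 kcal/mol plus 1.3 kcal/mol comes to -7.9 kcal/mol, against -6.9 kcal/mol at B3LYP-D3(BJ)/def2-SVP; 1.0 kcal/mol apart, outside the margin.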